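The reaction as drawn is `C/[N+:7]([CH2-:2])=[CH:6]/C#N.C/[CH:3]=[CH:5]/C#N>>C[N:7]1[CH2:2][C@H:5](C#N)[C@@H:3](C)[C@@H:6]1C#N`, and the groups at its reacting atoms can be read straight from it: a methyl group on N7, a cyano group on C6, a methyl group on C3, a cyano group on C5, and two hydrogens on C2. The step drawn here, read from left to right, is a 1,3-dipolar cycloaddition of an azomethine ylide to an alkene. The ylide `[CH2-:2]/[N+:7](C)=[CH:6]\C#N` is an open chain of C2, N7 and C6, in which C2 is a methylene end with a formal negative charge, N7 bears the formal positive charge, and a double bond joins N7 to C6. The alkene `C/[CH:3]=[CH:5]/C#N` has its double bond between C3 and C5, with its two substituents drawn trans. The product `C[C@@H:3]1[C@@H:5](C#N)[CH2:2][N:7](C)[C@H:6]1C#N` is a saturated five-membered ring with one nitrogen atom and no formal charges. Two new bonds stand on the product side, C6-C3 and C2-C5. C3-C5 drops to a single bond. The double bond between N7 and C6 is gone, and a single bond joins these two atoms in the product. The ring runs from N7 through C2, C5, C3 and C6 and back to N7. C3, C5 and C6 each carry one hydrogen there and are drawn with a defined configuration. The product holds every atom of both reactants. The comparison is of electronic energies in the gas phase; both levels are run on one set of geometries, from B3LYP-D3(BJ)/def2-SVP; by reaction energy is meant the difference between the separate, relaxed molecules of the two sides. For this step the calculation gives a reaction energy of -52.7 kcal/mol at B3LYP-D3(BJ)/def2-SVP and of -46.7 kcal/mol at B3LYP-D3(BJ)/def2-TZVP; that is a shift of +6.0 kcal/mol. Over 449 counted steps of this class, the median shift is +6.7 kcal/mol and eight of ten fall between +5.9 kcal/mol and +8.0 kcal/mol; this step, one of those counted, lies inside that span. With a further step of this class in hand, the reaction energy at B3LYP-D3(BJ)/def2-TZVP is estimated as the one at B3LYP-D3(BJ)/def2-SVP plus 6.7 kcal/mol, give or take 1.3 kcal/mol, as far as that span reaches from the median; that margin is on the change of level alone. Applied to this step, the rule turns -52.7 kcal/mol into -46.0 kcal/mol (plus 6.7 kcal/mol), where B3LYP-D3(BJ)/def2-TZVP gives -46.7 kcal/mol; 0.7 kcal/mol apart, inside the margin. This step's reaction energy is better taken from ωB97M-V/def2-TZVP, which on the same geometries gives -60.8 kcal/mol.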